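`COC(=O)[C@H]1[C@H](OC)[C@@H:2]2[CH:6]=[CH:4][C@H:8]1[N:7]=[N:9]2`

Neither C2 nor C8 carries a substituent: each holds one hydrogen, while the methoxy group stands on the ring carbon next to C2 and the ester group on the ring carbon next to C8. Two nitrogens joined by a double bond, N7 and N9, bridge C8 and C2, and the double-bonded pair C4 and C6 forms the other bridge between them. The step is drawn as `COC(=O)[C@H]1[C@H](OC)[C@@H:2]2[CH:6]=[CH:4][C@H:8]1[N:7]=[N:9]2>>COC(=O)[C@H]1[C@H](OC)[CH:2]=[CH:6][CH:4]=[CH:8]1.[N:9]#[N:7]`. The step drawn here, read from left to right, is a retro-Diels-Alder loss of dinitrogen from the bicyclic adduct of an azine and an alkene. The drawing shows what has to change: C2-N9 and N7-C8 break, C2-C6 and C8-C4 rise to double bonds, C4-C6 drops to a single bond, N7-N9 rises to a triple bond, and the two nitrogens leave as dinitrogen.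

The forecaster reasoned that the driving force would be very large. It expected comparatively weak carbon-nitrogen single bonds to give way to a nitrogen-nitrogen pi bond and a carbon-carbon pi bond in a conjugated system. The forecaster concluded that the reaction should be strongly downhill in electronic energy. The forecaster reasoned that the double bond between C4 and C6 would assist the reorganization of the bonds, and that the departing nitrogen unit would be a good leaving fragment. The forecaster expected only a small effect from the ester and methoxy groups, since neither would belong to the array of shifting electrons.

The height of the saddle point comes next. The setting, unless another is named: electronic energy, ωB97M-V/def2-TZVP//B3LYP-D3(BJ)/def2-SVP, the gas phase, with a barrier measured from the reactant at its lowest located minimum. The calculation finds a 9.9 kcal/mol barrier in electronic energy above the reactant at its lowest located minimum at ωB97M-V/def2-TZVP//B3LYP-D3(BJ)/def2-SVP in the gas phase. The blind forecast of 23.0 kcal/mol for the barrier in electronic energy above the reactant at its lowest located minimum at ωB97M-V/def2-TZVP//B3LYP-D3(BJ)/def2-SVP in the gas phase lies 13.1 kcal/mol over the calculated value.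

The path also begins at a minimum of its own, and this offers a second zero for the count. From there the saddle point stands at a 9.5 kcal/mol barrier in electronic energy above the minimum at the reactant end of the path at ωB97M-V/def2-TZVP//B3LYP-D3(BJ)/def2-SVP in the gas phase.

The method can be varied while the geometries stay fixed. On the geometries optimised at B3LYP-D3(BJ)/def2-SVP, the saddle point's and those of the minima on both sides, the barrier in electronic energy above the reactant at its lowest located minimum in the gas phase comes to 6.5 kcal/mol at B3LYP-D3(BJ)/def2-SVP, 6.1 kcal/mol at B3LYP-D3(BJ)/6-31G(d), 4.9 kcal/mol at B3LYP-D3(BJ)/def2-TZVP, 9.0 kcal/mol at M06-2X/6-311+G(d,p) and 9.9 kcal/mol at ωB97M-V/def2-TZVP. Each value can then be read against the level of the geometries. Among these shifts, with B3LYP-D3(BJ)/def2-SVP as the reference, B3LYP-D3(BJ)/6-31G(d)//B3LYP-D3(BJ)/def2-SVP moves the barrier, counted from the reactant at its lowest located minimum, by no more than 0.4 kcal/mol, in electronic energy in the gas phase: the two values count as about the same. Next, with B3LYP-D3(BJ)/def2-SVP as the reference, B3LYP-D3(BJ)/def2-TZVP//B3LYP-D3(BJ)/def2-SVP gives a barrier, counted from the reactant at its lowest located minimum, that is 1.6 kcal/mol lower, in electronic energy in the gas phase. Finally, with B3LYP-D3(BJ)/def2-SVP as the reference, M06-2X/6-311+G(d,p)//B3LYP-D3(BJ)/def2-SVP gives a barrier, counted from the reactant at its lowest located minimum, that is 2.5 kcal/mol higher, in electronic energy in the gas phase.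

The step leads to dinitrogen and the conjugated diene. The step ends with a reaction energy of -39.7 kcal/mol in electronic energy between the minima at the two ends of the path at ωB97M-V/def2-TZVP//B3LYP-D3(BJ)/def2-SVP in the gas phase. The path also carries a reaction energy of -37.3 kcal/mol in electronic energy between the minima at the two ends of the path at B3LYP-D3(BJ)/def2-SVP in the gas phase. The two sides stand at a reaction energy of -37.6 kcal/mol in electronic energy between the separate, relaxed molecules of the two sides at ωB97M-V/def2-TZVP//B3LYP-D3(BJ)/def2-SVP in the gas phase. The blind forecast of -50.0 kcal/mol for the reaction energy in electronic energy between the separate, relaxed molecules of the two sides at ωB97M-V/def2-TZVP//B3LYP-D3(BJ)/def2-SVP in the gas phase lies 12.4 kcal/mol under the calculated value.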